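What is drawn at the start? `COC[C@:8]1(C)[CH:7]=[CH:6][CH2:4][S:2]1(=O)=O` is a five-membered ring of four carbons and one sulfur, and the sulfur carries two oxygens. S2 has two carbon neighbours in that ring, and they do not look alike. C8 carries a methyl group and a methoxymethyl group; C4 carries two hydrogens. C7 stands next to C8, C6 stands next to C4, and a double bond joins C6 and C7.

What has to change? C8-S2 breaks and C4-S2 breaks, and sulfur dioxide, `O=S=O`, leaves. C8-C7 rises to a double bond, C6-C4 rises to a double bond, and C7-C6 drops to a single bond. What remains of the ring is a diene.

Up to here the two paths are one: the same ring, the same bonds. They part in the arrangement about C8-C7. The Z-alkene path runs `COC[C@:8]1(C)[CH:7]=[CH:6][CH2:4][S:2]1(=O)=O>>COC/[C:8](C)=[CH:7]\[CH:6]=[CH2:4].O=[S:2]=O` and ends in `C=C/C=C(/C)COC`; the E-alkene path runs `COC[C@:8]1(C)[CH:7]=[CH:6][CH2:4][S:2]1(=O)=O>>COC/[C:8](C)=[CH:7]/[CH:6]=[CH2:4].O=[S:2]=O` and ends in `C=C/C=C(\C)COC`.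

Can the structures alone say which of the two barriers stands taller? The forecaster pictured the two groups on C8 swinging in opposite senses, one ending inside the new diene and the other outside. The forecaster assumed that the methyl group would take the inner place on the E-alkene path and that the methoxymethyl group would take it on the Z-alkene path. The forecaster reasoned that the group on the inside would be pressed against the inner hydrogen on C4 and against the departing sulfur dioxide. It expected that a methoxymethyl group would need more room there than a compact methyl group, and that the outer place would cost neither group anything. The forecaster thought that the methoxy arm could rotate partly aside, and that this would limit the gap between the barriers. The forecaster judged that the E-alkene path would have the lower barrier.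

Barriers are counted from the reactant at its lowest located minimum; unless something else is named they are given in electronic energy, in the gas phase, at ωB97M-V/def2-TZVP//B3LYP-D3(BJ)/def2-SVP. The blind forecast that the E-alkene path would have the lower barrier holds: the barrier in electronic energy above the reactant at its lowest located minimum at ωB97M-V/def2-TZVP//B3LYP-D3(BJ)/def2-SVP in the gas phase on the Z-alkene path, 39.2 kcal/mol, is higher than that on the E-alkene path, 37.5 kcal/mol. On the width of the gap, the blind forecast of 1.5 kcal/mol for the gap by which the E-alkene path would lie below the other, both barriers taken in electronic energy above the reactant at its lowest located minimum at ωB97M-V/def2-TZVP//B3LYP-D3(BJ)/def2-SVP in the gas phase, came out 0.2 kcal/mol too small, which counts as a hit.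

What has to be pinned down next is the difference itself. The E-alkene path is favoured over the Z-alkene path, of the paths computed, and the barrier in electronic energy above the reactant at its lowest located minimum at ωB97M-V/def2-TZVP//B3LYP-D3(BJ)/def2-SVP in the gas phase of the Z-alkene path lies 1.7 kcal/mol above that of the E-alkene path.

Does that difference already lie in the products? The two ends of the paths have to be compared. The reaction energy in electronic energy between the separate, relaxed molecules of the two sides at ωB97M-V/def2-TZVP//B3LYP-D3(BJ)/def2-SVP in the gas phase on the E-alkene path, 17.7 kcal/mol, and that on the Z-alkene path, 18.4 kcal/mol, are about the same.

The next thing to know is what each transition state looks like, and reading it takes one convention: the bond orders are of Wiberg's kind, in the IAO basis and the charges are IAO charges, at B3LYP-D3(BJ)/def2-SVP. Where does each saddle point stand between ring and products? The transition state is central in both paths. How far have the breaking bonds come, and what charges do their atoms carry? The two paths are about the same in the mean share of their change in bond order that the two breaking bonds have made, the charge on C4 and the charge on S2, all at the transition state.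

That leaves the question of how evenly C8-S2 and C4-S2 change within each path. The synchronicity at the Z-alkene transition state, 0.87, is smaller than that at the E-alkene transition state, 0.99.

What of C8 itself, the atom that carries the two groups? The calculation has -0.02 e on C8 at the Z-alkene transition state and 0.00 e on C8 at the E-alkene transition state.

One last thing to ask is how the two barriers look with the energies of the geometry calculation itself. The barrier in electronic energy above the reactant at its lowest located minimum at B3LYP-D3(BJ)/def2-SVP in the gas phase on the E-alkene path, 23.8 kcal/mol, is lower than that on the Z-alkene path, 25.5 kcal/mol.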